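`C/[CH:5]=[S+:6]/[O-:1].FC(F)(F)[C:3]#[C:7]C(F)(F)F>>C[C@@H:5]1[S:6][O:1][C:7](C(F)(F)F)=[C:3]1C(F)(F)F`

`CC/[CH:5]=[S+:6]/[O-:1].FC(F)(F)[C:3]#[C:7]C(F)(F)F>>CC[C@@H:5]1[S:6][O:1][C:7](C(F)(F)F)=[C:3]1C(F)(F)F`

Taken from left to right as drawn, the one reaction is a 1,3-dipolar cycloaddition of a sulfine (a thiocarbonyl oxide) to an alkyne and so is the other.

The single change between the two structures is the group on C5: a methyl group in the methyl member, an ethyl group in the ethyl member. On the left-hand side of each reaction stand two separate molecules. One is the sulfine, in which C5 carries that group and one hydrogen and is double-bonded to S6, and S6 in turn carries O1; S6 bears the formal positive charge and O1 the formal negative one. The other is the alkyne, whose C3-C7 triple bond has a trifluoromethyl group at each carbon. On the right-hand side of each reaction stands one molecule, with a five-membered ring running through C5, S6, O1, C7 and C3 and closing at C5. Two bonds are new there: C5-C3 forms, joining the sulfine's carbon to one alkyne carbon, and O1-C7 forms, joining the sulfine's oxygen to the other. No bond is lost as drawn. C5-S6 drops to a single bond, and C3-C7 is a double bond on the right-hand side. The formal charges on S6 and O1 are gone. In both members, and on both sides of each reaction, the varied group stands directly on C5, one of the atoms whose bonds change; on the right-hand side C5 is a stereocentre of the ring.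

For both members the reaction energy is taken between the separate, relaxed molecules of the two sides, right-hand side less left-hand side; which member has the lower, that is the more negative, reaction energy is said only for differences above 1.0 kcal/mol; the same structures, those optimised in the gas phase, are used in both media; only the medium changes; the reaction energies stay electronic and at B3LYP-D3(BJ)/def2-SVP.

In the gas phase, -71.8 kcal/mol is computed as the reaction energy of the methyl member, -73.7 kcal/mol as that of the ethyl member: the ethyl member is lower in reaction energy by 1.9 kcal/mol.

Taken in a conductor-like polarizable continuum model of acetonitrile, the reaction energy is -68.5 kcal/mol in the methyl member's case and -70.2 kcal/mol in the ethyl member's: a difference of 1.7 kcal/mol, and the ethyl member lies lower.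

The difference, the ethyl member's reaction energy less the methyl member's, is what a formal exchange would cost or give: the ethyl member's reaction forwards together with the methyl member's backwards.

Putting the conductor-like model of acetonitrile in place of the gas phase shifts the methyl member's reaction energy by +3.3 kcal/mol and the ethyl member's by +3.5 kcal/mol: the difference goes from -1.9 kcal/mol to -1.7 kcal/mol, a change of 0.2 kcal/mol.

The count for this class covers 566 pairs built from 461 reactions: one reaction energy shifts by 4.7 kcal/mol and a pair's difference by 0.5 kcal/mol (median sizes); in eight pairs out of ten the difference changes by 1.0 kcal/mol at most; a lower member can be named in the gas phase in 435 pairs: in the conductor-like model of acetonitrile the same member is lower in 411, the other in 1, and the call is too close in 23; this pair was itself counted.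

If a further pair from the class is to be judged, take the difference as it stands in the gas phase and use that value in the conductor-like model of acetonitrile: eight pairs out of ten stay within 1.0 kcal/mol; of the 435 ranked pairs the ranking survives in 411; the 0.5 kcal/mol of a difference compares with 4.7 kcal/mol for a reaction energy on its own: at least double; agreement between the two settings is counted; the accuracy of the continuum model is a separate matter.

In this pair the difference changes by 0.2 kcal/mol, within the rule's 1.0 kcal/mol; the ethyl member stays the lower member, in the gas phase and in the conductor-like model of acetonitrile.

How often such an estimate holds was counted on some computed cases of the class; for further cases it may hold less often.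

The def2-SVP basis is too small for the bonds of oxidised sulfur. On the same geometries the more reliable ωB97M-V/def2-TZVP gives gas-phase reaction energies of -59.5 kcal/mol for the methyl member and -60.7 kcal/mol for the ethyl member.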